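The bonds to make and break come straight from the labels in `O=[C:2]([N:3]=[N+:7]=[N-:5])[c:4]1ccc(C(F)(F)F)cc1>>[N:5]#[N:7].O=[C:2]=[N:3][c:4]1ccc(C(F)(F)F)cc1`: C4-N3 forms, while C4-C2 and N3-N7 break. That is two bonds lost and one new bond, so let us follow them atom by atom.

What are you starting from? The reactant is an acyl azide. C2 carries the oxygen, the ring through C4, and the nitrogen chain through N3, and that chain runs on from N3 to N7 to N5.

What happens to the ring carbon? C4 starts on the carbonyl carbon C2 and ends on the nitrogen N3, so the aryl group changes its partner from a carbon to a nitrogen. C2 has three neighbours on the left of the arrow and two on the right: it keeps the oxygen and N3, and it loses C4.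

And N3? On the left it is joined to C2 and N7. On the right it is joined to C2 and C4, and C2-N3 rises to a double bond. The result is the isocyanate `O=[C:2]=[N:3][c:4]1ccc(C(F)(F)F)cc1`, in which C2 carries two double bonds, one to the oxygen and one to N3.

What is left of the azide? N7 and N5 depart as the small molecule `[N:5]#[N:7]`, and N7-N5, drawn double on the left, is drawn triple on the right.

Now count the formal charges. N7 is drawn with a positive charge and N5 with a negative one, and both products are drawn with none.

What stays as it was? The six-membered ring and the trifluoromethyl group, para to C4, appear unchanged on both sides of the arrow. One reactant gives two products across a single step, and every change we have named belongs to that step.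

Each number in a solvent rests on single points at the gas-phase geometries, in electronic energy at B3LYP-D3(BJ)/def2-SVP, and is set against the gas phase; the barrier is counted from the minimum at the reactant end of the path; up to 0.5 kcal/mol counts as about the same. The calculation gives this migration a barrier of 41.1 kcal/mol in the gas phase. With the conductor-like model, acetonitrile lowers the barrier by 2.3 kcal/mol; toluene lowers it by 1.3 kcal/mol. With SMD, acetonitrile lowers the barrier by 1.8 kcal/mol; toluene lowers it by 0.7 kcal/mol. The two continuum models part most for toluene: SMD gives a barrier 0.6 kcal/mol higher than the conductor-like model. The charges are IAO charges. The labelled atoms are the carbonyl carbon C2, the ring carbon C4 and the azide nitrogens N3, N7 and N5, and the bonds that change at them are C4-N3, C4-C2, N3-N7, C2-N3 and N7-N5. The labelled atoms bear 0.38 e less charge, whatever its sign, at the transition state than at the reactant end of the path. Of every 100 steps computed alike whose labelled atoms bear over 0.10 e less charge, signs aside, at the transition state, acetonitrile in the conductor-like model lowers the barrier in 31, leaves it about the same in 36 and raises it in 33: this step is one of the 31 with the lower barrier; in SMD acetonitrile lowers this step's barrier. This step's gas-phase barrier is better taken from ωB97M-V/def2-TZVP, which on the same geometries gives 31.8 kcal/mol.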